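Problem. Dihydrogen adds to the isocyanate group of a small molecule: `NC(O)(O)[N:1]=[C:9]=O.[H][H]>>NC(O)(O)[NH:1][CH:9]=O`. How high is the barrier, and what are the C9-Ha, N1-Hb and Hb-Ha distances at the transition state? On the convention: energies are given in electronic energy at B3LYP-D3/TZVP in the gas phase, unless something else is named, and a barrier is counted from the separate reactants, each as the data set optimised it on its own. The energies are the RGD1 data set's own, at B3LYP-D3/TZVP; the set assigned the saddle point to this reaction with a trained classifier and reports no path followed from it at a DFT level; bond orders and charges are ours, at B3LYP-D3(BJ)/def2-SVP on the data set's geometries.

I read the structures. The reactant `NC(O)(O)[N:1]=[C:9]=O` has a carbon that bears an amino group, two hydroxyl groups and N1. N1 is doubly bonded to C9, and C9 is doubly bonded to an oxygen. The other reactant is `[H][H]`, just Hb and Ha. In the product `NC(O)(O)[NH:1][CH:9]=O`, N1 bears Hb and C9 bears Ha. In the product, C9 is doubly bonded to its oxygen.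

I list the changes. C9-Ha forms. N1-Hb forms. Hb-Ha breaks. N1-C9 drops to a single bond. That is everything I can find.

What kind of transition state is this? The reacting atoms are N1, C9, Ha and Hb. They close a ring of four atoms at the saddle point. I commit to that picture.

How long are the three changing bonds in that ring? The calculation gives lengths of 1.49 Å for C9-Ha and 1.37 Å for N1-Hb and 1.00 Å for Hb-Ha at the transition state.

How far has each bond come? I need a yardstick here: the bond orders are of Wiberg's kind, in the IAO basis and the charges are IAO charges, at B3LYP-D3(BJ)/def2-SVP on the data set's geometries. For the breaking bond, Hb-Ha has made 66% of its change in bond order at the transition state. For the two new bonds, C9-Ha has made 42% of its change in bond order, and N1-Hb has made 38% of its change in bond order. Between these two, C9-Ha and N1-Hb are about equally far along at the transition state. Against the breaking bond, Hb-Ha is further along than C9-Ha at the transition state.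

What is the bond order of the nitrogen-carbon bond inside the ring? The calculation gives a bond order of 1.52 for N1-C9 at the transition state.

Are the two hydrogens alike in charge? The calculation finds Ha with a charge of -0.09 e and Hb with a charge of 0.25 e. Their partners are N1 with a charge of -0.45 e and C9 with a charge of 0.46 e.

Where does the saddle point lie between the two sides? As an average, the three forming and breaking bonds have made 49% of their change in bond order on average, and the saddle point is central.

I turn to the main question. How high is the climb? The calculation gives a barrier of 57.2 kcal/mol in electronic energy at B3LYP-D3/TZVP in the gas phase (above the separate reactants, each as the data set optimised it on its own).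

What does the addition yield in energy? The calculation gives a reaction energy of -27.4 kcal/mol in electronic energy at B3LYP-D3/TZVP in the gas phase (between the molecules of the two sides, each as the data set optimised it on its own).

And the way back, with the product giving up dihydrogen again? For that the calculation gives a reverse barrier of 84.5 kcal/mol in electronic energy at B3LYP-D3/TZVP in the gas phase (above the product as the data set optimised it on its own).

The answer: a barrier of 57.2 kcal/mol in electronic energy at B3LYP-D3/TZVP in the gas phase (above the separate reactants, each as the data set optimised it on its own); C9-Ha at 1.49 Å and N1-Hb at 1.37 Å and Hb-Ha at 1.00 Å at the transition state.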